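Across four groups placed on one carbon, how high is the climb to the transition state of this ring closure, and which other computed quantity changes from member to member along with it?

The trifluoromethyl member can stand as the drawing for all four: `FC(F)(F)[C:8]#[N+:1][O-:9].CN(Cc1ccccc1)[C:4]#[N:5]>>CN(Cc1ccccc1)[c:4]1[o:9][n:1][c:8](C(F)(F)F)[n:5]1`. Its reactants are the nitrile oxide `[O-:9][N+:1]#[C:8]C(F)(F)F` and the cyanamide `CN([C:4]#[N:5])Cc1ccccc1`. In the nitrile oxide, C8 carries the varied group and is triple-bonded to N1, which bears a formal plus charge and is joined to O9, which bears a formal minus charge. In the cyanamide, C4 is triple-bonded to N5 and also joined to an amino nitrogen that carries a methyl group and a benzyl group. Two new bonds are drawn: C8-N5 forms, and O9-C4 forms. The drawing marks no bond as breaking: N1 stays joined to C8 and to O9, and C4 stays joined to N5. At the transition state of every member, the reacting atoms C8, N1, O9, C4 and N5 form a ring of five atoms. The product `CN(Cc1ccccc1)[c:4]1[n:5][c:8](C(F)(F)F)[n:1][o:9]1` carries that ring as a closed one and has no formal charges. Going round it, C4 stands between O9 and N5 and keeps the amino nitrogen, while C8 stands between N1 and N5 and keeps the varied group.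

Only that group differs between the members. The cyanamide is the same throughout, and the nitrile oxide is `[O-:9][N+:1]#[C:8]Br` in the bromo member, `C[C:8]#[N+:1][O-:9]` in the methyl member and `[O-:9][N+:1]#[C:8]Cl` in the chloro member. The varied group stands directly on a reacting atom. It is bonded to C8, the atom that takes up the new bond to N5. O9, the atom that takes up the new bond to C4, lies two bonds away from C8, through N1. As drawn, the members fall into two pairs according to the atom bonded to C8. In the trifluoromethyl and methyl members that atom is a carbon, bearing three fluorines in the one and three hydrogens in the other. In the bromo and chloro members it is a halogen atom with nothing further attached.

How high, then, is the climb for each of the four? To put numbers on it, here the level is ωB97M-V/def2-TZVP//B3LYP-D3(BJ)/def2-SVP in the gas phase, energies are told in electronic energy and a barrier is measured from the separated molecules, save where something else is named. In rising order of the barrier in electronic energy above the separated molecules at ωB97M-V/def2-TZVP//B3LYP-D3(BJ)/def2-SVP in the gas phase: the chloro member, 9.1 kcal/mol; the bromo member, 10.5 kcal/mol, and the methyl member, 11.0 kcal/mol, and the trifluoromethyl member, 11.0 kcal/mol, about the same. The four climbs span a range of 1.9 kcal/mol between the lowest and the highest value of the barrier in electronic energy above the separated molecules at ωB97M-V/def2-TZVP//B3LYP-D3(BJ)/def2-SVP in the gas phase in the series. The method that supplied the geometries offers a second look at the same climb, with a range of 1.4 kcal/mol between the lowest and the highest value of the barrier in electronic energy above the separated molecules at B3LYP-D3(BJ)/def2-SVP in the gas phase in the series.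

The first quantity to set beside these barriers is the energy of the whole reaction, from the separate reactants to the closed ring. In rising order of the reaction energy in electronic energy between the separate, relaxed molecules of the two sides at ωB97M-V/def2-TZVP//B3LYP-D3(BJ)/def2-SVP in the gas phase: the chloro member, -79.3 kcal/mol; the bromo member, -75.9 kcal/mol; the trifluoromethyl member, -74.3 kcal/mol; the methyl member, -69.3 kcal/mol.

The next questions concern the bonds themselves at the saddle point. For this part, by bond order is meant the Wiberg bond order in the IAO basis, at B3LYP-D3(BJ)/def2-SVP. How far along the path does the transition state stand in each member? The transition state is early in all four members. Taking the pair with a carbon on C8, the two forming bonds have made 19% of their change in bond order on average at the transition state of the trifluoromethyl member, and the two forming bonds have made 20% of their change in bond order on average at the transition state of the methyl member. Turning to the pair with a halogen on C8, the two forming bonds have made 18% of their change in bond order on average at the transition state of the bromo member, and the two forming bonds have made 17% of their change in bond order on average at the transition state of the chloro member.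

Distances give a second view of the same saddle point, one new bond at a time. The bond at the carbon that carries the varied group is C8-N5. In rising order of the length of C8-N5 at the transition state: the trifluoromethyl member, 1.89 Å; the methyl member, 2.01 Å, and the bromo member, 2.02 Å, about the same; the chloro member, 2.06 Å. On the oxygen side of the ring, the bond to ask about is O9-C4. In rising order of the length of O9-C4 at the transition state: the methyl member, 2.42 Å; the chloro member, 2.47 Å; the bromo member, 2.52 Å; the trifluoromethyl member, 2.87 Å.

How evenly do the two new bonds change in each member? Synchronicity puts one number on that question. In rising order of the synchronicity at the transition state: the trifluoromethyl member, 0.47; the bromo member, 0.67; the chloro member, 0.73, and the methyl member, 0.73, about the same. For the trifluoromethyl member the calculation also separates the two bonds by name: at the transition state of the trifluoromethyl member, O9-C4 is less advanced than C8-N5.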